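How high is the barrier for this step? We put the drawing on the board and read it before we reach for any energy: `[Pd+:5]<-1(<-[P:2](CCC[P:3]1(C)C)(C)C)[CH2:4][CH2:6]c1c(c(Br)ccc1)NNC(c1ccc2c(c1)cccc2)=O>>[PdH+:5]<-1<-2(<-[P:3](C)(C)CCC[P:2]1(C)C)<-[CH:6](=[CH2:4]2)c1c(NNC(=O)c2cc3c(cc2)cccc3)c(Br)ccc1`

The step is the loss of a beta hydrogen from a cationic palladium alkyl to the metal. An arrow shows a ligand atom that lends electrons to the metal, and neighbouring carbons with arrows are held side-on as one unit. Both energies and geometries were produced by a neural network potential, OrbMol v2.

What sits on the metal? In the starting complex Pd5 carries bis(dimethylphosphino)propane. The whole bears a single positive charge, and the counterion was left out. The organic arm runs from Pd5 through C4 to C6, and C6 carries an aryl ring. On that ring, the carbon next to the point of attachment bears a nitrogen-nitrogen chain ending in a naphthalene carbonyl group, and the carbon beyond it bears bromine.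

Which atoms move? By the drawing, Pd5-H6 forms, and C6-H6 breaks; C6 joins Pd5 as part of the bound alkene. What does the drawing leave open at the start? At the start H6 and C6 are held by Pd5 in an agostic contact, which the drawing omits. And what faces what across the metal? At the start C4 stands across Pd5 from P3, at the end the former H6 from P2; rearranged forms were not examined.

Now we walk the three points. How far does the hydrogen travel from its carbon? C6-H6 is 1.18 Å at the outset and 1.70 Å at the top. Does C6 stay on the metal? Pd5-C6 goes from 2.36 Å at the outset to 2.29 Å at the top. What about the other carbon? At the outset Pd5-C4 is 2.03 Å, at the top 2.15 Å, at the finish 2.29 Å. And the link between the two carbons? C4-C6 runs from 1.50 Å through 1.41 Å at the top to 1.37 Å. Do the phosphorus atoms feel the change? At the outset Pd5-P2 is 2.25 Å, at the top 2.32 Å, at the finish 2.36 Å; at the outset Pd5-P3 is 2.35 Å, at the top 2.29 Å, at the finish 2.25 Å. Where does the hydrogen land? Pd5-H6 passes from 1.60 Å at the top to 1.57 Å at the finish. At the top the angle C6-H6-Pd5 is 88°, at the finish 70°.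

Then we turn to the energies. OrbMol v2 was fitted to ωB97M-V/def2-TZVPD, and a small network trained at that level on similar steps corrected the electronic energies. Electronic energies hold no zero-point energy, and a hydrogen moves in this step. Gas-phase electronic energy is meant, counted from the starting minimum. We read the barrier as a climb of 5.0 kcal/mol to the saddle point. A single initial conformer lies behind the barrier. How does the finish sit against the start? Counted from the start, the final form is 2.5 kcal/mol higher. How much weight can these energies carry? One barrier of the step, forward or back, lies near the method's error. The earlier and later steps of the cycle were not calculated.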